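Two bonds concern us, one to make and one to break, and we read them off the drawing on the board, `CC(=O)[C@@H]1C[N:8]([Si:4](C)(C)C)[C:3]1=[O:2]>>CC(=O)[C@@H]1C[N:8]=[C:3]1[O:2][Si:4](C)(C)C`: Si4-O2 forms and Si4-N8 breaks. Let us walk slowly round the reactant. N8 carries the trimethylsilyl group and is bonded to C3 in a four-membered ring, and C3 carries O2 as a carbonyl oxygen. In the product the silicon stands on O2, N8-C3 rises to a double bond and C3-O2 drops to a single bond. The ring carbon with the acetyl group keeps its bonds as drawn.

As drawn, from left to right, this step is a 1,3-shift of a silyl group from nitrogen to oxygen.

The saddle point and the minima on both sides are optimised at B3LYP-D3(BJ)/def2-SVP in the gas phase, and every other level we take up is a single point on those geometries. How high does the saddle point stand above the reactant? How far does that number differ from level to level? And what separates the two sides of the step?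

Barriers are counted from the reactant at its lowest located minimum; unless something else is named they are given in electronic energy, in the gas phase, at B3LYP-D3(BJ)/def2-SVP.

We start with the shifts, and with the level that shares the basis set of the geometry's own level: going from B3LYP-D3(BJ)/def2-SVP to B3LYP/def2-SVP//B3LYP-D3(BJ)/def2-SVP, in electronic energy in the gas phase, moves the barrier, counted from the reactant at its lowest located minimum, by 0.7 kcal/mol, which counts as about the same. Now we change the name of the level entirely: going from B3LYP-D3(BJ)/def2-SVP to PBE0-D3(BJ)/def2-TZVP//B3LYP-D3(BJ)/def2-SVP, in electronic energy in the gas phase, lowers the barrier, counted from the reactant at its lowest located minimum, by 2.3 kcal/mol. Two levels remain on our list, and they share a basis set. For the one, going from B3LYP-D3(BJ)/def2-SVP to M06-2X/6-311+G(d,p)//B3LYP-D3(BJ)/def2-SVP, in electronic energy in the gas phase, moves the barrier, counted from the reactant at its lowest located minimum, by 0.9 kcal/mol, which counts as about the same. For the other, going from B3LYP-D3(BJ)/def2-SVP to ωB97X-D/6-311+G(d,p)//B3LYP-D3(BJ)/def2-SVP, in electronic energy in the gas phase, moves the barrier, counted from the reactant at its lowest located minimum, by 0.6 kcal/mol, which counts as about the same.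

Now the barriers themselves, in the same order of levels. We begin from a barrier of 41.1 kcal/mol in electronic energy above the reactant at its lowest located minimum at B3LYP-D3(BJ)/def2-SVP in the gas phase. Next on the board we write a barrier of 40.4 kcal/mol in electronic energy above the reactant at its lowest located minimum at B3LYP/def2-SVP//B3LYP-D3(BJ)/def2-SVP in the gas phase. Then comes a barrier of 38.8 kcal/mol in electronic energy above the reactant at its lowest located minimum at PBE0-D3(BJ)/def2-TZVP//B3LYP-D3(BJ)/def2-SVP in the gas phase. The remaining two entries are a barrier of 40.3 kcal/mol in electronic energy above the reactant at its lowest located minimum at M06-2X/6-311+G(d,p)//B3LYP-D3(BJ)/def2-SVP in the gas phase and a barrier of 41.8 kcal/mol in electronic energy above the reactant at its lowest located minimum at ωB97X-D/6-311+G(d,p)//B3LYP-D3(BJ)/def2-SVP in the gas phase.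

That leaves the two ends of the path, `CC(=O)[C@@H]1CN([Si](C)(C)C)C1=O` and `CC(=O)[C@@H]1CN=C1O[Si](C)(C)C`, and we keep the same order. Our row opens with a reaction energy of 14.5 kcal/mol in electronic energy between the separate, relaxed molecules of the two sides at B3LYP-D3(BJ)/def2-SVP in the gas phase. Beside it we put a reaction energy of 13.0 kcal/mol in electronic energy between the separate, relaxed molecules of the two sides at B3LYP/def2-SVP//B3LYP-D3(BJ)/def2-SVP in the gas phase. Then we write a reaction energy of 12.6 kcal/mol in electronic energy between the separate, relaxed molecules of the two sides at PBE0-D3(BJ)/def2-TZVP//B3LYP-D3(BJ)/def2-SVP in the gas phase. The row closes with a reaction energy of 11.1 kcal/mol in electronic energy between the separate, relaxed molecules of the two sides at M06-2X/6-311+G(d,p)//B3LYP-D3(BJ)/def2-SVP in the gas phase and a reaction energy of 14.0 kcal/mol in electronic energy between the separate, relaxed molecules of the two sides at ωB97X-D/6-311+G(d,p)//B3LYP-D3(BJ)/def2-SVP in the gas phase.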